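A: The forecaster's first thought concerned the pyridine ring in this step: `COc1ccc(cc1)-c1c(-c2ccc(OC)cc2)nnc(O[c:7]2[cH:8][cH:3]ncc2)c1.[CH3:1]>>c1(ccc(cc1)-c1nnc(O[C:7]2C=CN=[CH:3][C@H:8]2[CH3:1])cc1-c1ccc(cc1)OC)OC`. The drawing shows an attack of a small carbon radical on a carbon of a six-membered aromatic ring. The forecaster reasoned that attack at C8 would break up the ring's delocalization and leave a radical spread over the ring. It expected the new C8-C1 sigma bond to pay for that loss.

B: What did it make of the oxygen on C7?

A: It expected slight stabilization from a lone pair, because the oxygen would sit on a spin-bearing carbon.

B: And the ring nitrogen next to C3?

A: The forecaster argued that the methyl radical should gain little here compared with a benzene ring, because attack at C8 would put no spin on nitrogen. It concluded that the electronic barrier should lie near that of a methyl radical adding to a simple arene.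

B: How did it get from an electronic barrier to a free energy?

A: The forecaster reasoned that bringing two species together should cost translational and rotational entropy. It expected that cost to come on top of the electronic barrier.

B: And the shape of the transition state?

A: The forecaster pictured an early, reactant-like transition state. It expected the forming C8-C1 bond to be long there.

B: Now the calculation. What lies behind its energies?

A: Before any energy: the measure is gas-phase free energy (1 atm, 298 K, low modes treated after Grimme), from the separate molecules. The origin of both geometries and energies is a neural network potential, OrbMol v2.

B: How high is the step?

A: The calculation finds a 19.6 kcal/mol barrier. The blind forecast of 17.0 kcal/mol for the barrier ended up 2.6 kcal/mol too low. The path was traced from a single starting conformer.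

B: And the two sides of the reaction?

A: Between them stands a reaction energy of -3.4 kcal/mol, between the isolated, relaxed molecules of both sides.

B: Now the ring bonds at C8. What do they look like in the substrate?

A: The substrate has a C7-C8 distance of 1.38 Å at the start of the path and a C8-C3 distance of 1.39 Å in the path's first minimum.

B: And at the transition state?

A: There the ring shows a C7-C8 length of 1.40 Å at the transition state and a C8-C3 distance of 1.41 Å at the transition state.

B: What about the product?

A: The product has C7-C8 at 1.49 Å at the path's end, a C8-C3 distance of 1.50 Å at the path's end and a C8-C1 distance of 1.54 Å at the product end of the path.

B: How long is the new bond at the saddle point?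

A: The computed structure shows C8-C1 measuring 2.18 Å at the saddle. The forecast of 2.30 Å for C8-C1 ended up 0.12 Å too long. The potential was fitted to ωB97M-V in def2-TZVPD. One shift fitted to DFT on related steps raised the energy of the separated reactants by four tenths of a kcal/mol.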